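`CO[C:5]1=[CH:9][CH2:1][O:2][C:8](=O)[CH2:6]1>>CO[C:5]([CH:9]=[CH2:1])=[CH2:6].O=[C:8]=[O:2]`

`O=[C:8]1[CH2:6][CH:5]=[CH:9][CH2:1][O:2]1>>O=[C:8]=[O:2].[CH2:6]=[CH:5][CH:9]=[CH2:1]`

As drawn, from left to right, either reaction is a retro-hetero-Diels-Alder loss of carbon dioxide from a 3,6-dihydro-2-pyranone to a diene.

The single change between the two structures lies on C5: the methoxy member carries a methoxy group there, and the hydrogen member carries a hydrogen atom. Each reactant is a six-membered ring of C5, C9, C1, O2, C8 and C6, with a carbonyl group on C8 and a double bond between C5 and C9. In both members, C6-C8 and C1-O2 break, and no bond forms between atoms that were previously unbonded. C5-C9 drops to a single bond, while C5-C6, C9-C1 and O2-C8 each rise to a double bond. C5 keeps both of its ring neighbours and stands next to C6, which loses its bond to C8. The products are carbon dioxide, which contains C8 and O2, and a diene with the carbon chain C6, C5, C9, C1. The changed group stays on C5, an inner carbon of that diene.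

Two barriers that lie 1.0 kcal/mol or less apart count as too close to call; the kind of energy and the medium stay the same throughout: electronic energy, in the gas phase; both members' barriers are counted from the reactant at its lowest located minimum; both levels use one set of geometries, optimised at B3LYP-D3(BJ)/def2-SVP. The barriers at M06-2X/def2-TZVP are 39.7 kcal/mol for the methoxy member and 46.8 kcal/mol for the hydrogen member; the gap is 7.1 kcal/mol, and the lower barrier is the methoxy member's. At ωB97M-V/def2-TZVP, the methoxy member has a barrier of 37.7 kcal/mol and the hydrogen member one of 45.4 kcal/mol, a gap of 7.7 kcal/mol with the methoxy member as the lower. With the change of level the methoxy member's barrier moves by -2.0 kcal/mol and the hydrogen member's by -1.4 kcal/mol: the gap (the hydrogen member's barrier less the methoxy member's) goes from +7.1 kcal/mol to +7.7 kcal/mol and so moves by 0.6 kcal/mol. With 387 pairs of 306 reactions of this class counted, barriers move by 1.5 kcal/mol in the median, gaps by 0.2 kcal/mol, each taken without its sign; in eight of ten pairs the gap moves by 0.4 kcal/mol at most; the order that is called at M06-2X/def2-TZVP, in 255 pairs, stands at ωB97M-V/def2-TZVP in 243, is turned round in none and is too close to call in 12; this pair is among those counted. If a further pair of this class is in question, take the gap at M06-2X/def2-TZVP as the estimate of the gap at ωB97M-V/def2-TZVP, usually to within 0.4 kcal/mol; against a gap's 0.2 kcal/mol, a barrier's own median move is 1.5 kcal/mol: twice as much or more; the 0.4 kcal/mol comes from the spread of the gaps' moves and says nothing of the error of either level. With 0.6 kcal/mol, the move of this pair's gap lies beyond the allowance of 0.4 kcal/mol; the order of the two holds, with the methoxy member the lower at M06-2X/def2-TZVP as at ωB97M-V/def2-TZVP.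

How often such an estimate holds was counted on some computed cases of the class; for further cases it may hold less often.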